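Two bonds have to be made, and I read them off the drawing: `CC(=O)/[CH:4]=[N+:2](/C)[O-:9].Br[C:3]#[CH:8]>>CC(=O)[C@H:4]1[N:2](C)[O:9][CH:8]=[C:3]1Br`. C4-C3 forms. O9-C8 forms. No bond breaks in the drawing. C4-N2 drops to a single bond. C3-C8 drops to a double bond. The new ring holds C4, N2, O9, C8 and C3, so the product has a ring of five atoms. The bromine stays on C3, the acetyl group stays on C4 and the methyl group stays on N2.

The step drawn here, read from left to right, is a 1,3-dipolar cycloaddition of a nitrone to an alkyne.

The saddle point I follow is s-trans: the reacting atoms form a ring of five, and the carbonyl group on C4 has its oxygen on the side of its bond to C4 away from the double bond C4-N2.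

How high is that saddle point? Which number do I mean when I say "the barrier"? What becomes of that number when I change the kind of energy, the level and the medium?

I fix my setting now: the setting, unless another is named: electronic energy, ωB97M-V/def2-TZVP//B3LYP-D3(BJ)/def2-SVP, the gas phase, with a barrier measured from the separated molecules. For this setting the calculation gives a barrier of 12.5 kcal/mol in electronic energy above the separated molecules at ωB97M-V/def2-TZVP//B3LYP-D3(BJ)/def2-SVP in the gas phase.

Now I go through the kinds of energy, one at a time. I take the zero-point energy and get a barrier of 13.3 kcal/mol in electronic energy with zero-point energy above the separated molecules at ωB97M-V/def2-TZVP//B3LYP-D3(BJ)/def2-SVP in the gas phase. Enthalpy comes next, and I write down a barrier of 12.7 kcal/mol in enthalpy above the separated molecules at ωB97M-V/def2-TZVP//B3LYP-D3(BJ)/def2-SVP in the gas phase. Then free energy, with every mode harmonic: the computed value is a barrier of 24.6 kcal/mol in free energy (harmonic, 1 atm) above the separated molecules at ωB97M-V/def2-TZVP//B3LYP-D3(BJ)/def2-SVP in the gas phase. I change the treatment of the low modes and have a barrier of 24.9 kcal/mol in free energy (low modes after Grimme, 1 atm) above the separated molecules at ωB97M-V/def2-TZVP//B3LYP-D3(BJ)/def2-SVP in the gas phase.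

The standard state of a free energy for dissolved species is the reference at which each species is counted, a fixed concentration in place of a fixed pressure. On that footing I note a barrier of 22.7 kcal/mol in free energy (harmonic, 1 M) above the separated molecules at ωB97M-V/def2-TZVP//B3LYP-D3(BJ)/def2-SVP in the gas phase. With the low modes treated as before, I arrive at a barrier of 23.0 kcal/mol in free energy (low modes after Grimme, 1 M) above the separated molecules at ωB97M-V/def2-TZVP//B3LYP-D3(BJ)/def2-SVP in the gas phase.

I keep the structures and change the level. With the saddle point and the minima on both sides kept as optimised at B3LYP-D3(BJ)/def2-SVP, the barrier in electronic energy above the separated molecules in the gas phase comes to 8.6 kcal/mol at B3LYP-D3(BJ)/def2-SVP, 15.3 kcal/mol at B3LYP/6-31G(d), 7.2 kcal/mol at B3LYP-D3(BJ)/6-31G(d) and 12.5 kcal/mol at ωB97M-V/def2-TZVP.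

I take the shifts one by one. With B3LYP-D3(BJ)/def2-SVP as the reference, B3LYP/6-31G(d)//B3LYP-D3(BJ)/def2-SVP gives a barrier, counted from the separated molecules, that is 6.7 kcal/mol higher, in electronic energy in the gas phase. With B3LYP-D3(BJ)/def2-SVP as the reference, B3LYP-D3(BJ)/6-31G(d)//B3LYP-D3(BJ)/def2-SVP gives a barrier, counted from the separated molecules, that is 1.4 kcal/mol lower, in electronic energy in the gas phase.

Last comes the medium, with a continuum around the molecules. Going from the gas phase to a conductor-like polarizable continuum model of acetonitrile at B3LYP-D3(BJ)/def2-SVP, in electronic energy, raises the barrier, counted from the separated molecules, by 2.8 kcal/mol, and going from the gas phase to the SMD (solvation model based on density) continuum model of acetonitrile at B3LYP-D3(BJ)/def2-SVP, in electronic energy, raises the barrier, counted from the separated molecules, by 1.8 kcal/mol. Going from the gas phase to a conductor-like polarizable continuum model of toluene at B3LYP-D3(BJ)/def2-SVP, in electronic energy, raises the barrier, counted from the separated molecules, by 1.6 kcal/mol, and going from the gas phase to the SMD (solvation model based on density) continuum model of toluene at B3LYP-D3(BJ)/def2-SVP, in electronic energy, raises the barrier, counted from the separated molecules, by 1.1 kcal/mol.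

Where does the step lead? It leads to `CC(=O)[C@@H]1C(Br)=CON1C`. The step has a reaction energy of -43.9 kcal/mol in electronic energy between the minima at the two ends of the path at B3LYP-D3(BJ)/def2-SVP in the gas phase. It also has a reaction energy of -47.8 kcal/mol in electronic energy between the minima at the two ends of the path at ωB97M-V/def2-TZVP//B3LYP-D3(BJ)/def2-SVP in the gas phase.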